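`COC(=O)[C:9](C(C)=O)=[N+:1]=[N-:8].c1cc(C[C:2]#[CH:6])co1`

We start at the board with the ring of five atoms in which the bonds change, C9, N1, N8, C6 and C2, and we write the whole step out beside it: `COC(=O)[C:9](C(C)=O)=[N+:1]=[N-:8].c1cc(C[C:2]#[CH:6])co1>>COC(=O)[C@:9]1(C(C)=O)[N:1]=[N:8][CH:6]=[C:2]1Cc1ccoc1`. The step drawn here, read from left to right, is a 1,3-dipolar cycloaddition of a diazo compound to an alkyne. Let us read the left side slowly. C9 is the diazo carbon, it carries the ester group and the acetyl group, and it is joined to N1, which is joined to N8. C2 and C6 are the two carbons of the triple bond of the other molecule: C2 bears the methylene link to the furan ring, and C6 bears its hydrogen. Now the right side. Two bonds form, C9-C2 and N8-C6, and they close the ring. C9-N1 drops to a single bond, and C2-C6 drops to a double bond.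

Between these two sides lies one saddle point. How high is it? And how many numbers belong to that one saddle point? We need a convention before we write anything down. The setting, unless another is named: electronic energy, ωB97M-V/def2-TZVP//B3LYP-D3(BJ)/def2-SVP, the gas phase, with a barrier measured from the separated molecules. On that footing, the calculation assigns the step a 23.8 kcal/mol barrier in electronic energy above the separated molecules at ωB97M-V/def2-TZVP//B3LYP-D3(BJ)/def2-SVP in the gas phase.

Now we walk along the kinds of energy and leave the saddle point where it is. The next rung of the ladder brings a 24.7 kcal/mol barrier in electronic energy with zero-point energy above the separated molecules at ωB97M-V/def2-TZVP//B3LYP-D3(BJ)/def2-SVP in the gas phase. Seen as a shift, the barrier, counted from the separated molecules, moves by 0.9 kcal/mol when electronic energy with zero-point energy takes the place of electronic energy at B3LYP-D3(BJ)/def2-SVP in the gas phase: the two values count as about the same.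

The enthalpy of activation is the heat taken up at constant pressure in passing from the reactants to the transition state. For our step the board now carries a 24.3 kcal/mol barrier in enthalpy above the separated molecules at ωB97M-V/def2-TZVP//B3LYP-D3(BJ)/def2-SVP in the gas phase. As a shift, the barrier, counted from the separated molecules, moves by 0.5 kcal/mol when enthalpy takes the place of electronic energy at B3LYP-D3(BJ)/def2-SVP in the gas phase: the two values count as about the same.

Free energy is the next rung, and here we write a 38.3 kcal/mol barrier in free energy (harmonic, 1 atm) above the separated molecules at ωB97M-V/def2-TZVP//B3LYP-D3(BJ)/def2-SVP in the gas phase. As a shift, the barrier, counted from the separated molecules, rises by 14.5 kcal/mol when free energy (harmonic, 1 atm) takes the place of electronic energy at B3LYP-D3(BJ)/def2-SVP in the gas phase. Then we turn to the treatment of the low modes, and the calculation yields a 39.2 kcal/mol barrier in free energy (low modes after Grimme, 1 atm) above the separated molecules at ωB97M-V/def2-TZVP//B3LYP-D3(BJ)/def2-SVP in the gas phase. The standard state is the last thing on our ladder. For the harmonic treatment we note a 36.4 kcal/mol barrier in free energy (harmonic, 1 M) above the separated molecules at ωB97M-V/def2-TZVP//B3LYP-D3(BJ)/def2-SVP in the gas phase. For the other treatment we note a 37.3 kcal/mol barrier in free energy (low modes after Grimme, 1 M) above the separated molecules at ωB97M-V/def2-TZVP//B3LYP-D3(BJ)/def2-SVP in the gas phase.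

Let us wipe the ladder and go back to bare electronic energy, keeping the structures and asking what happens when the functional and basis set change. In the calculation, on the geometries optimised at B3LYP-D3(BJ)/def2-SVP, the saddle point's and those of the minima on both sides, the barrier in electronic energy above the separated molecules in the gas phase comes to 16.1 kcal/mol at B3LYP-D3(BJ)/def2-SVP, 23.4 kcal/mol at M06-2X/6-311+G(d,p), 16.0 kcal/mol at PBE0-D3(BJ)/def2-SVP, 26.4 kcal/mol at ωB97X-D/def2-TZVP and 23.8 kcal/mol at ωB97M-V/def2-TZVP. We take the shifts one at a time, each against the level of the geometries themselves. To begin with, from B3LYP-D3(BJ)/def2-SVP to PBE0-D3(BJ)/def2-SVP//B3LYP-D3(BJ)/def2-SVP the barrier, counted from the separated molecules, moves by 0.1 kcal/mol: the two values count as about the same; both barriers are in electronic energy in the gas phase. Next, from B3LYP-D3(BJ)/def2-SVP to M06-2X/6-311+G(d,p)//B3LYP-D3(BJ)/def2-SVP the barrier, counted from the separated molecules, rises by 7.3 kcal/mol; both barriers are in electronic energy in the gas phase. Then, from B3LYP-D3(BJ)/def2-SVP to ωB97X-D/def2-TZVP//B3LYP-D3(BJ)/def2-SVP the barrier, counted from the separated molecules, rises by 10.3 kcal/mol; both barriers are in electronic energy in the gas phase.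

That leaves the far side of the saddle point, the ring on the right of the board. The step carries a reaction energy of -34.2 kcal/mol in electronic energy between the minima at the two ends of the path at B3LYP-D3(BJ)/def2-SVP in the gas phase. It also carries a reaction energy of -38.1 kcal/mol in electronic energy between the minima at the two ends of the path at ωB97M-V/def2-TZVP//B3LYP-D3(BJ)/def2-SVP in the gas phase.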